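`C[Si:1](C)(C)[CH2:9][C:4](c1cccc(Cl)c1)=[O:2]`

Start with what sits around the reacting atoms. Si1 carries three methyl groups and is bonded to C9, a methylene carbon. C9 is joined to the carbonyl carbon C4, and C4 holds the oxygen O2 and a benzene ring with a chlorine in the meta position.

Written out, the step is `C[Si:1](C)(C)[CH2:9][C:4](c1cccc(Cl)c1)=[O:2]>>C[Si:1](C)(C)[O:2][C:4](c1cccc(Cl)c1)=[CH2:9]`.

The step drawn here, read from left to right, is a 1,3-shift of a silyl group from carbon to oxygen.

On the right-hand side Si1-O2 is a new bond and Si1-C9 is lost, C9-C4 rises to a double bond, and C4-O2 drops to a single bond.

The forecaster pictured a silicon with five bonds at the saddle point, bridging C9 and O2. The forecaster reasoned that silicon would tolerate this arrangement well. It expected a cost all the same, since the bond from silicon to C9 would have to break largely as the bond to O2 formed. It also expected the chlorine-bearing ring to ease the shift. For the overall energy, the forecaster reasoned that the strong silicon-oxygen bond would outweigh the loss of the carbonyl double bond. It expected conjugation of the new double bond with the ring to help the product too.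

How high is the climb, then? Barriers are counted from the reactant at its lowest located minimum; unless something else is named they are given in electronic energy, in the gas phase, at ωB97M-V/def2-TZVP//B3LYP-D3(BJ)/def2-SVP. Here the calculation arrives at a barrier of 30.4 kcal/mol in electronic energy above the reactant at its lowest located minimum at ωB97M-V/def2-TZVP//B3LYP-D3(BJ)/def2-SVP in the gas phase. The blind forecast of 30.0 kcal/mol for the barrier in electronic energy above the reactant at its lowest located minimum at ωB97M-V/def2-TZVP//B3LYP-D3(BJ)/def2-SVP in the gas phase came out 0.4 kcal/mol too low, which counts as a hit.

A second starting point is the minimum at the reactant end of the path, and from there the count comes to a barrier of 30.4 kcal/mol in electronic energy above the minimum at the reactant end of the path at ωB97M-V/def2-TZVP//B3LYP-D3(BJ)/def2-SVP in the gas phase.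

Now the level of theory. With the saddle point and the minima on both sides kept as optimised at B3LYP-D3(BJ)/def2-SVP, the barrier in electronic energy above the reactant at its lowest located minimum in the gas phase comes to 34.1 kcal/mol at B3LYP-D3(BJ)/def2-SVP, 32.0 kcal/mol at B3LYP/6-31G(d), 33.1 kcal/mol at PBE0-D3(BJ)/def2-SVP, 34.0 kcal/mol at ωB97X-D/def2-TZVP and 30.4 kcal/mol at ωB97M-V/def2-TZVP. Each of the other levels can be set against the level of the geometry. Going from B3LYP-D3(BJ)/def2-SVP to B3LYP/6-31G(d)//B3LYP-D3(BJ)/def2-SVP, in electronic energy in the gas phase, lowers the barrier, counted from the reactant at its lowest located minimum, by 2.1 kcal/mol. In the same way, going from B3LYP-D3(BJ)/def2-SVP to PBE0-D3(BJ)/def2-SVP//B3LYP-D3(BJ)/def2-SVP, in electronic energy in the gas phase, moves the barrier, counted from the reactant at its lowest located minimum, by 1.0 kcal/mol, which counts as about the same. The last comparison is with the triple-zeta range-separated functional: going from B3LYP-D3(BJ)/def2-SVP to ωB97X-D/def2-TZVP//B3LYP-D3(BJ)/def2-SVP, in electronic energy in the gas phase, moves the barrier, counted from the reactant at its lowest located minimum, by 0.1 kcal/mol, which counts as about the same.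

Solvent comes last, and four continuum treatments are on hand. Going from the gas phase to a conductor-like polarizable continuum model of acetonitrile at B3LYP-D3(BJ)/def2-SVP, in electronic energy, raises the barrier, counted from the reactant at its lowest located minimum, by 1.7 kcal/mol, and going from the gas phase to the SMD (solvation model based on density) continuum model of acetonitrile at B3LYP-D3(BJ)/def2-SVP, in electronic energy, raises the barrier, counted from the reactant at its lowest located minimum, by 1.4 kcal/mol. Then, going from the gas phase to a conductor-like polarizable continuum model of toluene at B3LYP-D3(BJ)/def2-SVP, in electronic energy, moves the barrier, counted from the reactant at its lowest located minimum, by 0.9 kcal/mol, which counts as about the same, and going from the gas phase to the SMD (solvation model based on density) continuum model of toluene at B3LYP-D3(BJ)/def2-SVP, in electronic energy, moves the barrier, counted from the reactant at its lowest located minimum, by 0.7 kcal/mol, which counts as about the same.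

That leaves where the step leads. The path has a -9.1 kcal/mol reaction energy in electronic energy between the minima at the two ends of the path at ωB97M-V/def2-TZVP//B3LYP-D3(BJ)/def2-SVP in the gas phase. The molecules show a -9.2 kcal/mol reaction energy in electronic energy between the separate, relaxed molecules of the two sides at ωB97M-V/def2-TZVP//B3LYP-D3(BJ)/def2-SVP in the gas phase. The optimising level gives a -6.6 kcal/mol reaction energy in electronic energy between the minima at the two ends of the path at B3LYP-D3(BJ)/def2-SVP in the gas phase. The blind forecast of -19.0 kcal/mol for the reaction energy in electronic energy between the separate, relaxed molecules of the two sides at ωB97M-V/def2-TZVP//B3LYP-D3(BJ)/def2-SVP in the gas phase came out 9.8 kcal/mol too low.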